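The forecaster could see two drawn molecules, the product, the list of bonds that change, and the level and medium in which the answer was wanted. It could see no energy, no optimised geometry and no bond order. The reaction as drawn is `O[C:9](O)=[CH:3][CH:8]=[CH2:4].[CH4:1]>>O[C:9](O)(/[CH:3]=[CH:8]\[CH3:4])[CH3:1]`.

What do the structures alone say? Partner A is `[CH4:1]`, which bears C1 and H1, and partner B is `[CH2:4]=[CH:8][CH:3]=[C:9](O)O`, which bears C3, C4, C8 and C9. In partner B the carbon C9 bears two hydroxyl groups and stands at one end of a chain of four carbons, with the methylene carbon C4 at the other end. C1-H1 breaks, C4-H1 forms and C9-C1 forms. In the drawing C9-C3 drops to a single bond, C3-C8 rises to a double bond and C4-C8 drops to a single bond. The reacting atoms C1, H1, C4, C8, C3 and C9 close a ring of six atoms at the saddle point.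

How high did the forecaster think the climb would be? The forecaster reasoned that the hydrogen must be torn from a very strong bond to carbon, with no heteroatom at the accepting carbon to help. It thought that the two hydroxyl groups would push electron density toward C4 and let H1 move with some protonic character, but it thought that the same groups would make C9 a poor acceptor for the methyl carbon. The polar help was therefore expected to cancel in part. The forecaster judged that the energy released overall would not pull the barrier down by much, and it expected a very high barrier of the sort it associated with additions of unactivated alkanes to pi systems.

What geometry did it picture? The forecaster expected C1-H1 to be clearly stretched at the saddle point, with the hydrogen roughly midway between its two carbons. The bond C9-C1 should still be long there, in the forecaster's view. Breaking and forming were both expected to be about equally advanced, so the forecaster concluded that the transition state would be central.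

Now the calculation, beginning with the geometry. In partner A the optimised path starts from a C1-H1 distance of 1.10 Å at the reactant end of the path. At the saddle point the optimised structure has a C1-H1 distance of 1.57 Å at the transition state. On this length, the forecast of 1.40 Å for C1-H1 was 0.17 Å too short.

Where is the hydrogen with respect to its new carbon? The same structure shows a C4-H1 distance of 1.28 Å, and the path ends with a C4-H1 distance of 1.10 Å at the product end of the path.

How close has the methyl carbon come to C9? The computed saddle point has a C9-C1 distance of 2.39 Å at the transition state, against a C9-C1 distance of 1.53 Å at the product end of the path. The blind forecast of 2.20 Å for C9-C1 at the transition state was 0.19 Å too short.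

How far have the bonds themselves changed? A convention is needed here: charges are IAO charges and bond orders are Wiberg bond orders in the IAO basis, at B3LYP-D3(BJ)/def2-SVP. For the hydrogen transfer, C1-H1 stands at 65% of its change in bond order at the transition state, and C4-H1 stands at 63% of its change in bond order. For the new link between the two carbons, C9-C1 stands at 34% of its change in bond order. Over all of them, the three forming and breaking bonds have made 54% of their change in bond order on average. As to the place of the saddle point along the way, the blind forecast that the transition state would be central holds: this is a central transition state.

What does it cost to bend each molecule into this shape? For the energies, what follows is electronic energy at ωB97M-V/def2-TZVP on geometries from B3LYP-D3(BJ)/def2-SVP in the gas phase wherever nothing else is named, with each barrier counted from the separated molecules. Taking the saddle point apart into its two molecules, the electronic distortion energy of partner B at B3LYP-D3(BJ)/def2-SVP in the gas phase, 40.8 kcal/mol, is smaller than that of partner A, 49.3 kcal/mol. Set against these costs is an electronic interaction energy of -31.4 kcal/mol between the two distorted partners at the transition state at B3LYP-D3(BJ)/def2-SVP in the gas phase.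

How high is the barrier, then? At the level of the geometry the calculation gives a barrier of 58.8 kcal/mol in electronic energy above the separated molecules at B3LYP-D3(BJ)/def2-SVP in the gas phase. A second functional on the same geometries yields a barrier of 64.3 kcal/mol in electronic energy above the separated molecules at M06-2X/def2-TZVP//B3LYP-D3(BJ)/def2-SVP in the gas phase. The third treatment arrives at a barrier of 64.6 kcal/mol in electronic energy above the separated molecules at ωB97M-V/def2-TZVP//B3LYP-D3(BJ)/def2-SVP in the gas phase. Against that figure, the blind forecast of 75.0 kcal/mol for the barrier in electronic energy above the separated molecules at ωB97M-V/def2-TZVP//B3LYP-D3(BJ)/def2-SVP in the gas phase was 10.4 kcal/mol too high.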